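`COC[C:3]#[C:2][CH2:8][O:5][S@:9](C)=O`

The bonds to be made and broken, C3-S9 and C8-O5, stand in this reaction: `COC[C:3]#[C:2][CH2:8][O:5][S@:9](C)=O>>COC[C:3](=[C:2]=[CH2:8])[S@@:9](C)(=O)=[O:5]`. As drawn, from left to right, this step is a [2,3] rearrangement of a propargyl sulfinate to an allenyl sulfone. The reactant is an open chain built around an internal alkyne, with C3 and C2 as the two alkyne carbons. C3 carries a methoxymethyl group, and C2 carries the methylene carbon C8. C8 is bonded to O5, and O5 is joined by a single bond to the sulfur S9. That sulfur is a stereocentre as drawn: it bears O5, a methyl group, a second oxygen held by a double bond, and a lone pair. The new C3-S9 bond joins the sulfur to the alkyne carbon that carries the methoxymethyl group, and C8-O5 breaks at the methylene carbon. At the saddle point the reacting atoms C3, C2, C8, O5 and S9 form a ring of five atoms. C3-C2 drops to a double bond and C2-C8 rises to a double bond, which leaves an allene with C8 as its methylene end. O5-S9 rises to a double bond, and S9 is now a sulfone sulfur, bearing two double-bonded oxygens, the methyl group and C3. The two barriers are taken from the reactant at its lowest located minimum; one level serves throughout, B3LYP-D3(BJ)/def2-SVP, for geometries and harmonic frequencies too; free energies are for an ideal gas at 1 atm, 298.15 K; in this class one molecule passes through the saddle point. The Gibbs free energy of activation is the electronic barrier plus the changes in zero-point energy and thermal enthalpy, plus the entropy term, which is minus the temperature times the change in entropy. This step has an electronic barrier of 31.2 kcal/mol; in free energy it stands at 32.3 kcal/mol: a correction of +1.1 kcal/mol. Counted over 30 of the class's steps, the correction has a median of +1.6 kcal/mol; the middle four fifths reach from 0.0 kcal/mol to +2.3 kcal/mol; the step told here lies inside that range. On a further step of the class add 1.6 kcal/mol to the electronic barrier and keep a margin of 1.6 kcal/mol: that held in at least four of five counted steps. This step's own sum, 32.8 kcal/mol, misses the computed 32.3 kcal/mol by 0.5 kcal/mol: inside the margin. Oxidised sulfur needs a larger basis than def2-SVP. With the geometries unchanged, a better level, ωB97M-V/def2-TZVP, gives this step an electronic barrier of 24.9 kcal/mol.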